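Right. I start at the reactant end, with two separate molecules. The step as drawn is `Clc1ccc(/[CH:1]=[S+:8]/[O-:4])cc1.C[C:2]#[C:7]Br>>C[C:2]1=[C:7](Br)[C@@H:1](c2ccc(Cl)cc2)[S:8][O:4]1`. As drawn, from left to right, this step is a 1,3-dipolar cycloaddition of a sulfine (a thiocarbonyl oxide) to an alkyne.

I read the left side atom by atom. C1 carries one hydrogen and a chlorinated benzene ring. C1 is double-bonded to S8. S8 carries a formal plus charge and is single-bonded to O4. O4 carries a formal minus charge. So C1, S8 and O4 make a chain of three atoms, with C1 and O4 at its two ends.

Now the other molecule. C2 and C7 share a triple bond. C2 carries a methyl group. C7 carries the bromine.

Now the right side. C1 is bonded to C7. O4 is bonded to C2. S8 stays bonded to both C1 and O4. I walk round: C1, S8, O4, C2, C7, and back to C1. That is a ring of five atoms as drawn. It has one sulfur, one oxygen and three carbons.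

So two bonds form: C1-C7 and O4-C2. C1-S8 drops to a single bond. C7-C2 is drawn triple on the left and double on the right. On the right, neither S8 nor O4 carries a formal charge. C1 is a stereocentre in the drawing. The methyl group, the bromine and the chlorinated benzene ring stay where they were. I commit to that reading of the bonds, and I follow the path from here toward the product end.

For the numbers, the level is B3LYP-D3(BJ)/def2-SVP in the gas phase and the energies are given in electronic energy, unless something else is named; a barrier is counted from the complex of the two partners. The charges are IAO charges and the bond orders are of Wiberg's kind, in the IAO basis.

I take C1 and C7, then O4 and C2, the atom pairs of the two new bonds. In the calculation, at 23% of the stretch of the path in which the bonds change the electronic energy at B3LYP-D3(BJ)/def2-SVP in the gas phase is 15.6 kcal/mol above the complex of the two partners, with C1-C7 at 2.43 Å (bond order 0.16), O4-C2 at 2.32 Å (0.15).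

Where does the transition state lie? The transition state lies at 36% of the stretch of the path in which the bonds change.

How high does it stand? The calculation finds a barrier of 17.3 kcal/mol in electronic energy above the complex of the two partners at B3LYP-D3(BJ)/def2-SVP in the gas phase. Beside it stands a barrier of 23.7 kcal/mol in electronic energy above the complex of the two partners at ωB97M-V/def2-TZVP//B3LYP-D3(BJ)/def2-SVP in the gas phase.

How far have the two forming bonds come there? The two forming bonds have made 27% of their change in bond order at the transition state, on average: by that measure (under 40% early, over 60% late) it is early; where it lies on the way, in per cent of the stretch, is another measure. The path has a single stage.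

Back to C1-C7 and O4-C2. On the computed path, at 97% of the stretch of the path in which the bonds change the electronic energy at B3LYP-D3(BJ)/def2-SVP in the gas phase is 38.4 kcal/mol below the complex of the two partners, with C1-C7 at 1.59 Å (bond order 0.95), O4-C2 at 1.43 Å (0.99). The point at 97% of that stretch is not the path's end: its energy stands 19.6 kcal/mol above the minimum at the product end of the path. The step has a reaction energy in electronic energy between the minima at the two ends of the path at B3LYP-D3(BJ)/def2-SVP in the gas phase that comes to -58.0 kcal/mol. A basis as small as def2-SVP describes oxidised sulfur poorly. On the same geometries the more reliable ωB97M-V/def2-TZVP gives this step a reaction energy of -52.4 kcal/mol.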